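`Br[C:4]#[N+:8][O-:6].C[Si](C)(C)[C:9](C)=[CH2:2]`

Two bonds have to be made, C4-C2 and O6-C9, in the reaction `Br[C:4]#[N+:8][O-:6].C[Si](C)(C)[C:9](C)=[CH2:2]>>C[Si](C)(C)[C@@:9]1(C)[O:6][N:8]=[C:4](Br)[CH2:2]1`. None of the drawn bonds breaks: C2-C9 drops to a single bond and C4-N8 goes from a triple to a double bond, while O6-N8 is drawn as a single bond on both sides. In `Br[C:4]#[N+:8][O-:6]` the carbon C4 bears the bromine and is joined by a triple bond to N8, which carries the formal positive charge; N8 in turn holds O6, which carries the formal negative charge. In `C[Si](C)(C)[C:9](C)=[CH2:2]` the carbon C9 bears a methyl group and a trimethylsilyl group, and a double bond joins it to the methylene end C2. The new bonds therefore link the two ends of the chain C4, N8, O6 to the two carbons of the alkene: C4 meets the methylene end C2, and O6 meets the substituted carbon C9. The product `C[Si](C)(C)[C@@:9]1(C)[O:6][N:8]=[C:4](Br)[CH2:2]1` holds a five-membered ring, running O6, N8, C4, C2, C9, with the bromine on C4 and the methyl and trimethylsilyl groups on C9.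

As drawn, from left to right, this step is a 1,3-dipolar cycloaddition of a nitrile oxide to an alkene. Along the path the bonds change in one stage.

Two conventions apply to what comes. Unless something else is named, an energy here is an electronic energy at B3LYP-D3(BJ)/def2-SVP in the gas phase and a barrier is counted from the complex of the two partners. Bond orders are Wiberg bond orders in the IAO basis.

At the transition state the reacting atoms form a ring of five atoms. Where along the path does this transition state lie? The transition state lies at 23% of the stretch of the path in which the bonds change. How high does it stand? The climb comes out as a barrier of 8.1 kcal/mol above the complex of the two partners, in electronic energy at B3LYP-D3(BJ)/def2-SVP in the gas phase. Beside it stands a barrier of 11.1 kcal/mol above the complex of the two partners, in electronic energy at ωB97M-V/def2-TZVP//B3LYP-D3(BJ)/def2-SVP in the gas phase. How far have the two forming bonds come at that point? At the transition state the two forming bonds stand, on average, at 20% of their change in bond order; under 40% counts as early and over 60% as late, so it is early; the per cent of the stretch measures something else, the place on the way.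

The pairs to read along the path are C4 with C2 and O6 with C9. Once 48% of the stretch of the path in which the bonds change lies behind, the electronic energy at B3LYP-D3(BJ)/def2-SVP in the gas phase has come to 0.0 kcal/mol above the complex of the two partners; C4-C2 measures 1.90 Å (bond order 0.65), O6-C9 measures 2.35 Å (0.37). C2 and C9 remain bonded to each other in the drawn product, as do C4 and N8, and O6 and N8. The same pairs, C4 with C2 and O6 with C9, are the ones to read again. Once 97% of that stretch lies behind, the energy has come to -36.3 kcal/mol; C4-C2 measures 1.53 Å (bond order 0.98), O6-C9 measures 1.69 Å (0.78). The point at 97% of that stretch is not the path's end: its energy stands 9.0 kcal/mol above the minimum at the product end of the path. The calculation gives a reaction energy that comes to -45.3 kcal/mol between the minima at the two ends of the path, in electronic energy at B3LYP-D3(BJ)/def2-SVP in the gas phase. For steps of this kind the more reliable ωB97M-V/def2-TZVP puts the reaction energy about 10 kcal/mol lower than B3LYP-D3(BJ)/def2-SVP does, which would make it about -55 kcal/mol for this step.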